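`CN(C)C(=O)[C@@:4](C)([O:1][C:9](C)=[O:2])[CH3:7]`

The bonds on my list are H7-O2, H7-C7, C4-O1, C7-C4, O1-C9 and C9-O2, and they all sit in this one reaction: `CN(C)C(=O)[C@@:4](C)([O:1][C:9](C)=[O:2])[CH3:7]>>C[C:9]([OH:2])=[O:1].CN(C)C(=O)[C:4](C)=[CH2:7]`. As drawn, from left to right, this step is an ester pyrolysis (syn elimination of an acid from a carboxylic or carbonic ester).

Start on the left of the arrow, where there is one molecule, `C[C:9](=[O:2])[O:1][C:4](C)([CH3:7])C(=O)N(C)C`. It is an acetate ester, and its alcohol carbon, C4, carries no hydrogen. C4 holds four groups: the ester oxygen O1, the methyl carbon C7, a second methyl group, and the carbonyl carbon of a dimethylamide group. H7 is one of the three hydrogens on C7. The other methyl group on C4 has three hydrogens as well, and it stays untouched in this drawing. In the acetyl part, C9 carries a methyl group, a single bond to O1 and a double bond to O2. O1 is therefore the oxygen that links the acetyl group to C4, and O2 is the carbonyl oxygen.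

On the right of the arrow there are two molecules: acetic acid, `C[C:9](=[O:1])[OH:2]`, and an unsaturated amide, `[CH2:7]=[C:4](C)C(=O)N(C)C`. Now go through the changes one bond at a time. H7 moves from carbon to oxygen, so H7-C7 breaks and H7-O2 forms. C4-O1 breaks, and that separates the acetyl part from the carbon skeleton of the amide. C7-C4 rises to a double bond. In the acetyl part, O1-C9 rises to a double bond and C9-O2 drops to a single bond. The two oxygens thus trade jobs: O2 ends up carrying the hydrogen, and O1 ends up as the carbonyl oxygen of the acid. That makes one bond formed, two broken and three changed in order, all in the same step.

The product side is easy to read. C7 is now a methylene end with two hydrogens. C4 keeps its methyl group and its amide carbonyl carbon, so the new double bond stands directly on the amide carbonyl carbon. The amide nitrogen keeps both of its methyl groups, and C9 keeps its methyl group. At the saddle point, the reacting atoms H7, O2, C9, O1, C4 and C7 form a ring of six atoms.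

How far a bond has come means the share that it has made of its change in Wiberg bond order between the path's two ends; energies are electronic, at B3LYP-D3(BJ)/def2-SVP, in the gas phase, counted from the minimum at the reactant end of the path. 38.5 kcal/mol up to the saddle point, +8.8 kcal/mol from end to end of the path. The saddle point has H7-O2 at 1.36 Å (bond order 0.33), H7-C7 at 1.28 Å (bond order 0.51) and C4-O1 at 2.15 Å (bond order 0.26). On the mean the three forming and breaking bonds have come 53% of their way at the saddle point; the 68 steps of its class computed alike show a median of 53%, eight of ten between 50% and 55%: this step lies inside that span. Halved at the median of their reaction energies, +9.2 kcal/mol, these steps show a median of 52% at the saddle points of the less uphill half and of 54% in the other half: 2 points apart, the less uphill half the less far along, but step by step the tie is weak (a correlation of +0.36 between reaction energy and progress; under +0.50): in this class the two halves do not part clearly; this step is of the less uphill half. Its class beside two others computed alike, in the order of their median reaction energies; each gives that median and the median of how far the bonds have come at the saddle points: 151 steps of the kind a 1,3-dipolar cycloaddition of a nitrile imine to an alkyne: -107.7 kcal/mol, 15%; 32 steps of the kind a Diels-Alder reaction of a 2-pyrone with an alkene: -13.6 kcal/mol, 40%; this step's own class, 68 steps: +9.2 kcal/mol, 53%. Eight of ten or more of the steps of this step's class keep within 3 points of its median; allow for as much on a next step of the class. At the more reliable ωB97M-V/def2-TZVP the median reaction energy for the Diels-Alder reaction of a 2-pyrone with an alkene would be about -21 kcal/mol in place of -13.6 kcal/mol.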